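What happens in `Clc1ccccc1-c1cnc[c:4]([N:2]=[N+:6]=[N-:5])[n:3]1>>Clc1ccccc1-c1cnc[c:4]2[n:2][n:6][n:5][n:3]12`?

The forecaster pictured a swing: the azide group on C4 should bring its end nitrogen N5 toward the ring nitrogen N3, and the lone pair on N3 should close the new ring.

The drawing gives the atoms for that picture. The six-membered ring of the reactant holds two nitrogens. N3 is one of them and stands beside C4. The chain N2, N6, N5 hangs on C4, with N5 at its free end. On the other side of N3 a ring carbon carries the chlorophenyl group. The product has one new bond, N3-N5. A five-membered ring now shares an edge with the six-membered ring. As drawn, from left to right, this step is an azide-tetrazole ring closure.

How hard should the closure be? The forecaster reasoned that two costs would decide the height. The second ring nitrogen should pull density away from N3 and leave its lone pair less available, which would push the barrier up. The azide should also have to bend at N6, and N5 would have to take on some positive character, both at a cost in distortion energy. The chlorophenyl group was thought to matter little. The forecaster inferred one figure for the barrier from these costs.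

Where should the saddle point lie on the path? The forecaster reasoned that product and azide should lie close in energy, so the transition state should sit neither very early nor very late. It judged the transition state central. The forecaster guessed a length for the forming N3-N5 bond at that point as well.

Does the closure pass through an intermediate? The path runs in one stage, through a saddle point with a single imaginary frequency of 300i cm-1.

How high is the climb? Unless something else is named, an energy here is a free energy (harmonic, 1 M) at ωB97M-V/def2-TZVP on geometries from B3LYP-D3(BJ)/def2-SVP in the gas phase and a barrier is counted from the reactant at its lowest located minimum. In the calculation, level after level on the same structures (the saddle point and the minima on both sides, from B3LYP-D3(BJ)/def2-SVP), the barrier in free energy (harmonic, 1 M) above the reactant at its lowest located minimum in the gas phase reads 21.9 kcal/mol at B3LYP-D3(BJ)/def2-SVP, 22.1 kcal/mol at M06-2X/6-31G(d), 21.0 kcal/mol at PBE0-D3(BJ)/def2-TZVP, 23.6 kcal/mol at ωB97X-D/def2-SVP and 21.4 kcal/mol at ωB97M-V/def2-TZVP. On the height of the climb, the blind forecast of 25.0 kcal/mol for the barrier in free energy (harmonic, 1 M) above the reactant at its lowest located minimum at ωB97M-V/def2-TZVP//B3LYP-D3(BJ)/def2-SVP in the gas phase came out 3.6 kcal/mol too high.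

Where does the path end in energy? The step comes with a -0.7 kcal/mol reaction energy at ωB97M-V/def2-TZVP//B3LYP-D3(BJ)/def2-SVP in the gas phase, in free energy (harmonic, 1 M), between the reactant and the product, each at its lowest located minimum.

How long is the new bond along the way? The calculation has N3-N5 measuring 1.35 Å at the product end of the path and N3-N5 measuring 1.94 Å at the transition state. The forecast of 2.00 Å for N3-N5 came out 0.06 Å too long, which counts as a hit.

The bonding itself comes next. Charges are IAO charges and bond orders are Wiberg bond orders in the IAO basis, at B3LYP-D3(BJ)/def2-SVP. The transition state carries an N3-N5 bond order of 0.49 at the transition state, a C4-N2 bond order of 1.20 and an N6-N5 bond order of 2.06. N3-N5 has covered 39% of the way to its product bond order. On the place of the saddle point along the path, the blind forecast that the transition state would be central does not hold: the saddle point is early.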